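Which bonds change in the step `CO[C@@]1(C)C[C@:9]2(C)[N:5]=[N:4][C@H:7]1[N:6]=[N:8]2>>CO[C@@]1(C)C[C:9](C)=[N:5][N:4]=[CH:7]1.[N:6]#[N:8]`, and what barrier does the step have? In the reactant `CO[C@@]1(C)C[C@:9]2(C)[N:5]=[N:4][C@H:7]1[N:6]=[N:8]2`, the bridgehead C9 bears a methyl group and a methylene group, and the bridgehead C7 bears one hydrogen and a quaternary ring carbon that carries a methoxy group and a methyl group. As drawn, from left to right, this step is a retro-Diels-Alder loss of dinitrogen from the bicyclic adduct of an azine and an alkene. C9 and C7 are joined by three bridges of two atoms each: N5 and N4 with the double bond N4-N5 between them, N8 and N6 with the double bond N8-N6 between them, and the methylene carbon with the quaternary carbon. C9-N8 breaks and N6-C7 breaks. N6 and N8 leave as dinitrogen `N#N`, with a triple bond between them. C9-N5 rises to a double bond, C7-N4 rises to a double bond, and N4-N5 drops to a single bond. The product `CO[C@]1(C)[CH:7]=[N:4][N:5]=[C:9](C)C1` is a six-membered ring in which C9 now bears its methyl group and the double bond to N5, and C7 bears its hydrogen and the double bond to N4. On geometries from B3LYP-D3(BJ)/def2-SVP throughout: electronic energies in the gas phase, with barriers from the reactant at its lowest located minimum. This step's barrier is 9.6 kcal/mol at B3LYP-D3(BJ)/def2-SVP and 12.2 kcal/mol at ωB97M-V/def2-TZVP: it moves by +2.6 kcal/mol. Its class, 376 steps computed alike, has a median of +3.3 kcal/mol for that change, with eight of ten from +2.8 kcal/mol to +3.8 kcal/mol: this step lies under the lower end of that span. A next step of this class computed alike: its barrier at B3LYP-D3(BJ)/def2-SVP plus the class's median, give or take 0.5 kcal/mol, is what to expect at ωB97M-V/def2-TZVP: it held in eight of ten or more of these steps. On this step itself the barrier at B3LYP-D3(BJ)/def2-SVP lies 2.6 kcal/mol from the one at ωB97M-V/def2-TZVP; the median added brings it to 12.9 kcal/mol, 0.7 kcal/mol away: outside the allowance. The 376 steps counted include this step.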